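Look at the structures as drawn, and start with the reaction itself: `FC(F)(F)O[c:6]1nc[cH:9][n:3][n:4]1.O=[N+]([O-])c1cccc([C:8]#[CH:2])c1>>O=[N+]([O-])c1cccc(-[c:8]2[c:6](OC(F)(F)F)nc[cH:9][cH:2]2)c1.[N:3]#[N:4]`. What sits on or next to the reacting atoms? On the left you have a six-membered ring with three nitrogens. C6 carries the trifluoromethoxy group and stands between N4 and a ring nitrogen that bears no label. N3 and N4 are neighbours, and N3 is joined to C9, which carries a hydrogen. The other molecule is an alkyne: C2 carries a hydrogen, and C8 carries a benzene ring with a nitro group on it.

Now read across the arrow. Which bonds change? C6-C8 and C9-C2 are new bonds, while C6-N4 and N3-C9 break, and N3 and N4 leave as dinitrogen. What remains is a six-membered ring with one nitrogen, with the trifluoromethoxy group on C6 and the nitro-bearing benzene ring on the neighbouring C8.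

The step drawn here, read from left to right, is a Diels-Alder reaction of a triazine or pyridazine with an alkyne in which dinitrogen leaves in the same kinetic step. From the saddle point the path followed at this level leads down to the aromatic ring and dinitrogen and passes the bicyclic adduct's geometry without stopping at a minimum.

What does it cost to reach the saddle point, and how much does that number depend on the level of theory? The saddle point and the minima on both sides were optimised at B3LYP-D3(BJ)/def2-SVP. Every other level you meet here is a single point on those structures. One convention comes before any number: unless something else is named, barriers are counted from the separated molecules and given in electronic energy, in the gas phase, at B3LYP-D3(BJ)/def2-SVP.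

Take the other levels one at a time, and hold back the barriers themselves for a moment. Going from B3LYP-D3(BJ)/def2-SVP to M06-2X/6-311+G(d,p)//B3LYP-D3(BJ)/def2-SVP, in electronic energy in the gas phase, raises the barrier, counted from the separated molecules, by 3.8 kcal/mol. Next in line, going from B3LYP-D3(BJ)/def2-SVP to PBE0-D3(BJ)/def2-SVP//B3LYP-D3(BJ)/def2-SVP, in electronic energy in the gas phase, lowers the barrier, counted from the separated molecules, by 2.7 kcal/mol. What about the third single point? Going from B3LYP-D3(BJ)/def2-SVP to ωB97M-V/def2-TZVP//B3LYP-D3(BJ)/def2-SVP, in electronic energy in the gas phase, raises the barrier, counted from the separated molecules, by 6.1 kcal/mol. Two levels remain, and they share one functional and differ in the basis set. With the first of them, going from B3LYP-D3(BJ)/def2-SVP to ωB97X-D/def2-SVP//B3LYP-D3(BJ)/def2-SVP, in electronic energy in the gas phase, raises the barrier, counted from the separated molecules, by 4.0 kcal/mol. With the second, going from B3LYP-D3(BJ)/def2-SVP to ωB97X-D/def2-TZVP//B3LYP-D3(BJ)/def2-SVP, in electronic energy in the gas phase, raises the barrier, counted from the separated molecules, by 8.3 kcal/mol.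

And how high is the barrier itself at each level? One set of structures, the saddle point and the minima on both sides as optimised at B3LYP-D3(BJ)/def2-SVP, gives a barrier in electronic energy above the separated molecules in the gas phase of 17.6 kcal/mol at B3LYP-D3(BJ)/def2-SVP, 21.4 kcal/mol at M06-2X/6-311+G(d,p), 14.9 kcal/mol at PBE0-D3(BJ)/def2-SVP, 23.7 kcal/mol at ωB97M-V/def2-TZVP, 21.6 kcal/mol at ωB97X-D/def2-SVP and 25.9 kcal/mol at ωB97X-D/def2-TZVP.

Now the two ends of the path. How do the two sides of the arrow compare in energy? The step comes out with a reaction energy of -99.6 kcal/mol at B3LYP-D3(BJ)/def2-SVP in the gas phase, in electronic energy, between the separate, relaxed molecules of the two sides. Next comes a reaction energy of -101.7 kcal/mol at M06-2X/6-311+G(d,p)//B3LYP-D3(BJ)/def2-SVP in the gas phase, in electronic energy, between the separate, relaxed molecules of the two sides. After that stands a reaction energy of -101.1 kcal/mol at PBE0-D3(BJ)/def2-SVP//B3LYP-D3(BJ)/def2-SVP in the gas phase, in electronic energy, between the separate, relaxed molecules of the two sides. The third single point yields a reaction energy of -101.7 kcal/mol at ωB97M-V/def2-TZVP//B3LYP-D3(BJ)/def2-SVP in the gas phase, in electronic energy, between the separate, relaxed molecules of the two sides. The remaining two single points carry a reaction energy of -102.0 kcal/mol at ωB97X-D/def2-SVP//B3LYP-D3(BJ)/def2-SVP in the gas phase, in electronic energy, between the separate, relaxed molecules of the two sides and a reaction energy of -100.5 kcal/mol at ωB97X-D/def2-TZVP//B3LYP-D3(BJ)/def2-SVP in the gas phase, in electronic energy, between the separate, relaxed molecules of the two sides.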